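What does it cost to stitch these two molecules into one ring?

The step as drawn is `N#C[C:2]#[N+:9][N-:4]c1ccccc1.FC(F)(F)[N:8]=[CH2:6]>>N#C[C:2]1=[N:9][N:4](c2ccccc2)[CH2:6][N:8]1C(F)(F)F`.

The step drawn here, read from left to right, is a 1,3-dipolar cycloaddition of a nitrile imine to an imine.

Partner A is `N#C[C:2]#[N+:9][N-:4]c1ccccc1`, which bears C2, N4 and N9, and partner B is `[CH2:6]=[N:8]C(F)(F)F`, which bears C6 and N8. Start with the groups on the reacting atoms. In partner A, C2 carries the cyano group, N4 carries the phenyl group, and N9 stands between them. In partner B, N8 carries the trifluoromethyl group, and C6 is a methylene end.

Two bonds have to form, C2-N8 and N4-C6. They close a ring of five atoms: C2, N9, N4, C6 and N8. No bond comes apart entirely in the drawing. C2-N9 is drawn as a triple bond on the left and a double bond on the right, and N8-C6 drops to a single bond.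

That leaves several open questions. How long are the new bonds at the saddle point, and does one of them stand out? Does that point lie near the starting pair or near the ring? Which way do electrons move between the partners, and which partner pays for the bending?

Begin with the geometry. The optimised saddle point shows 2.22 Å for C2-N8 and 2.29 Å for N4-C6 at the transition state.

Charges are IAO charges and bond orders are Wiberg bond orders in the IAO basis, at B3LYP-D3(BJ)/def2-SVP. How far has each new bond come? The bond order of C2-N8 at the transition state, 0.22, and that of N4-C6, 0.23, are about the same. At the transition state, N4-C6 and C2-N8 are about equally far along.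

The drawn multiple bonds have their own values, with the calculation showing a bond order of 1.97 for C2-N9 at the transition state and a bond order of 1.67 for N8-C6.

Where does this put the saddle point? On average the two forming bonds stand at 23% of their change in bond order. The saddle point is early, and along the path the bonds change in one stage.

Now for the price. Energies are given in free energy (harmonic, 1 M) at ωB97M-V/def2-TZVP//B3LYP-D3(BJ)/def2-SVP in the gas phase, unless something else is named, and a barrier is counted from the complex of the two partners. The calculation puts the step at a barrier of 10.8 kcal/mol in free energy (harmonic, 1 M) above the complex of the two partners at ωB97M-V/def2-TZVP//B3LYP-D3(BJ)/def2-SVP in the gas phase.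

Where does the step end? It ends with a reaction energy of -50.1 kcal/mol in free energy (harmonic, 1 M) between the minima at the two ends of the path at ωB97M-V/def2-TZVP//B3LYP-D3(BJ)/def2-SVP in the gas phase.

Which orbital pairing between the partners has the narrower spacing? The gap from the HOMO of partner A to the LUMO of partner B at B3LYP-D3(BJ)/def2-SVP, 4.8 eV, is smaller than the gap from the HOMO of partner B to the LUMO of partner A at B3LYP-D3(BJ)/def2-SVP, 6.0 eV.

And what does bending each partner into shape cost? The electronic distortion energy of partner B at B3LYP-D3(BJ)/def2-SVP in the gas phase, 3.2 kcal/mol, is smaller than that of partner A, 11.0 kcal/mol.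

For the bent pair, the calculation has an electronic interaction energy of -14.4 kcal/mol between the two distorted partners at the transition state at B3LYP-D3(BJ)/def2-SVP in the gas phase.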